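The groups at the reacting atoms can be read off the reaction as drawn: `[N-:1]=[N+:7]=[O:4].CC(=O)[C:5]#[C:8]C(C)(C)C>>CC(=O)[c:5]1[n:1][n:7][o:4][c:8]1C(C)(C)C`. The step drawn here, read from left to right, is a 1,3-dipolar cycloaddition of nitrous oxide to an alkyne. The left side holds two molecules. The alkyne `CC(=O)[C:5]#[C:8]C(C)(C)C` has a triple bond between C5 and C8; C5 bears an acetyl group, attached through its carbonyl carbon, and C8 bears a tert-butyl group, attached through its quaternary carbon. Nitrous oxide, `[N-:1]=[N+:7]=[O:4]`, is a chain of three atoms: N7 stands in the middle with a formal positive charge, N1 at one end with a formal negative charge, and O4 at the other end with no formal charge. The right side holds one molecule, `CC(=O)[c:5]1[n:1][n:7][o:4][c:8]1C(C)(C)C`, a five-membered ring in which C5, N1, N7, O4 and C8 stand in that sequence. The formal charges of N1 and N7 have no counterpart in this product, which is drawn uncharged. Two bonds are new on the right: O4-C8 joins the oxygen end of nitrous oxide to the carbon bearing the tert-butyl group, and N1-C5 joins the nitrogen end to the carbon bearing the acetyl group. No bond is gone entirely: O4-N7 drops to a single bond, and C8-C5, a triple bond on the left, is a ring bond on the right. Energies, geometries and harmonic frequencies alike come from B3LYP-D3(BJ)/def2-SVP, gas phase; a reaction energy here is the product side's energy less the reactant side's, taken between the separate, relaxed molecules of the two sides; in this class two molecules become one. This step's reaction energy is -50.4 kcal/mol in electronic energy and -46.9 kcal/mol with zero-point energy: a correction of +3.5 kcal/mol. Zero-point energy is what vibrations hold even at absolute zero; two molecules end as one, so free motion has turned into further vibrations, and the product side holds more zero-point energy. Class aside, over 22,029 computed steps in which two molecules become one, none larger than 28 non-hydrogen atoms, the median correction is +4.5 kcal/mol, four in five from +3.4 kcal/mol to +5.6 kcal/mol; for a similar step of a class not counted here: add 4.5 kcal/mol to its electronic reaction energy; margin 1.1 kcal/mol. That count is mostly of cycloadditions, though, and a whole class of any kind can lie outside its margin. Counting this class alone, 56 steps give a median correction of +3.5 kcal/mol, four in five between +3.2 kcal/mol and +3.9 kcal/mol; this step's own correction lies inside that range. The reaction energy with zero-point energy of a further step of this class is estimated by its electronic reaction energy plus 3.5 kcal/mol, the margin being 0.4 kcal/mol, as far as that range reaches from the median; what the margin covers is the correction's spread, not the error of a reaction energy. This step by the coarser rule: -45.9 kcal/mol, against -46.9 kcal/mol from the calculation, a gap of 1.0 kcal/mol, inside that rule's margin of 1.1 kcal/mol. With the class's median, -50.4 kcal/mol plus 3.5 kcal/mol, the estimate for this step, -46.9 kcal/mol, meets the computed value to the tenth; the nearer estimate is the class's.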